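Two bonds have to break in `COC(=O)[C:8]1=[C:4](N(C)C(C)=O)[C@@H:5]2O[C@H:9]1[CH:7]=[CH:6]2>>COC(=O)[C:8]#[C:4]N(C)C(C)=O.o1[cH:5][cH:6][cH:7][cH:9]1`: C5-C4 and C9-C8. None has to be made between atoms that were apart, and the other changes are changes of bond order. As drawn, from left to right, this step is a retro-Diels-Alder loss of an alkyne from a 7-oxanorbornadiene to a furan.

What does the reactant hold? A six-membered carbon ring runs through C4, C5, C6, C7, C9 and C8. One oxygen bridges C5 and C9 across this ring, which gives two five-membered rings, each holding that oxygen. The six-membered ring has two double bonds as drawn, one between C8 and C4 and one between C6 and C7.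

What sits at the reacting atoms? C8 carries a methyl ester group. C4 carries a nitrogen, and that nitrogen bears a methyl group and an acetyl group. C5 and C9 are the bridgehead carbons: each bears one hydrogen and the oxygen. C6 and C7 each bear one hydrogen. The two bonds that break are therefore unlike as drawn: C5-C4 ends at the carbon with the nitrogen, and C9-C8 ends at the carbon with the ester group.

What happens to the remaining bonds? C5-C6 rises to a double bond, and C7-C9 rises to a double bond. C6-C7 drops to a single bond. C8-C4 rises to a triple bond.

What leaves the step? The oxygen keeps its bonds to C5 and C9, now in the five-membered ring of furan, `c1ccoc1`. C8 and C4 leave as the alkyne `COC(=O)[C:8]#[C:4]N(C)C(C)=O`, whose triple bond carries the ester group on C8 and the nitrogen on C4.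

On geometries from B3LYP-D3(BJ)/def2-SVP throughout: electronic energies in the gas phase, with barriers from the reactant at its lowest located minimum. +8.1 kcal/mol: by so much this step's barrier moves from B3LYP-D3(BJ)/def2-SVP, 36.0 kcal/mol, to ωB97M-V/def2-TZVP, 44.1 kcal/mol. In its class, 153 steps computed alike, the same change comes to +5.4 kcal/mol in the median and to between +3.9 kcal/mol and +7.1 kcal/mol in eight of ten: this step lies over the upper end of that span. A next step of this class computed alike: its barrier at B3LYP-D3(BJ)/def2-SVP plus the class's median, give or take 1.7 kcal/mol, is what to expect at ωB97M-V/def2-TZVP: it held in eight of ten or more of these steps. On this step itself 36.0 kcal/mol with the median added gives 41.4 kcal/mol, 2.7 kcal/mol from the 44.1 kcal/mol at ωB97M-V/def2-TZVP: outside that allowance.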